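I begin with the ring of atoms in which the bonds change, and I read it off the drawn reaction: `CO[C:3]([CH:8]=[CH2:2])=[CH2:6].COC(=O)C[CH:4]=[O:5]>>COC(=O)C[C@H:4]1[CH2:6][C:3](OC)=[CH:8][CH2:2][O:5]1`. At the saddle point the reacting atoms form a ring of six atoms: C6, C3, C8, C2, O5 and C4. The transition state is exo. The step drawn here, read from left to right, is a hetero-Diels-Alder reaction of a diene with a heterodienophile.

Now the bonds, one at a time. Two bonds form: C6-C4 and C2-O5. C4-O5 drops to a single bond. C6-C3 drops to a single bond. C8-C2 drops to a single bond. C3-C8 rises to a double bond. The methoxy group stays on C3. The ester arm stays on C4. O5 now stands in the ring of the product.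

Now the energy. I take the saddle point and the minima on both sides as optimised at B3LYP-D3(BJ)/def2-SVP. That level is the geometry's own. Every other level here is a single point on those geometries. Unless something else is named, an energy here is an electronic energy at B3LYP-D3(BJ)/def2-SVP in the gas phase and a barrier is counted from the separated molecules. What does going to each other level do to the barrier? How high is the barrier at each level? And what reaction energy comes with each?

I take the shifts first. I start with the level nearest in name to the geometry's own. In the calculation, from B3LYP-D3(BJ)/def2-SVP to B3LYP/def2-SVP//B3LYP-D3(BJ)/def2-SVP the barrier, counted from the separated molecules, rises by 7.9 kcal/mol; both barriers are in electronic energy in the gas phase. Next I take a level with another name and another basis set. Computed on the same structures, from B3LYP-D3(BJ)/def2-SVP to M06-2X/6-31G(d)//B3LYP-D3(BJ)/def2-SVP the barrier, counted from the separated molecules, rises by 3.0 kcal/mol; both barriers are in electronic energy in the gas phase. Then comes a level with the basis set of the geometry's own level. Here, from B3LYP-D3(BJ)/def2-SVP to PBE0-D3(BJ)/def2-SVP//B3LYP-D3(BJ)/def2-SVP the barrier, counted from the separated molecules, falls by 2.0 kcal/mol; both barriers are in electronic energy in the gas phase. I keep that name and change the basis set. For this last pair, from B3LYP-D3(BJ)/def2-SVP to PBE0-D3(BJ)/def2-TZVP//B3LYP-D3(BJ)/def2-SVP the barrier, counted from the separated molecules, rises by 1.6 kcal/mol; both barriers are in electronic energy in the gas phase.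

Now the barriers themselves, in the same order, with the geometry's own level at the head. In the calculation, keeping the structures of the saddle point and of the minima on both sides as B3LYP-D3(BJ)/def2-SVP gave them, the barrier in electronic energy above the separated molecules in the gas phase is 14.9 kcal/mol at B3LYP-D3(BJ)/def2-SVP, 22.8 kcal/mol at B3LYP/def2-SVP, 17.9 kcal/mol at M06-2X/6-31G(d), 12.9 kcal/mol at PBE0-D3(BJ)/def2-SVP and 16.5 kcal/mol at PBE0-D3(BJ)/def2-TZVP.

That leaves the two ends of the path, product against reactants. I keep the same order of levels. At the head stands a -29.7 kcal/mol reaction energy at B3LYP-D3(BJ)/def2-SVP in the gas phase, in electronic energy, between the separate, relaxed molecules of the two sides. Next comes a -23.6 kcal/mol reaction energy at B3LYP/def2-SVP//B3LYP-D3(BJ)/def2-SVP in the gas phase, in electronic energy, between the separate, relaxed molecules of the two sides. Then comes a -36.3 kcal/mol reaction energy at M06-2X/6-31G(d)//B3LYP-D3(BJ)/def2-SVP in the gas phase, in electronic energy, between the separate, relaxed molecules of the two sides. The calculation also gives a -38.3 kcal/mol reaction energy at PBE0-D3(BJ)/def2-SVP//B3LYP-D3(BJ)/def2-SVP in the gas phase, in electronic energy, between the separate, relaxed molecules of the two sides. I end with a -33.0 kcal/mol reaction energy at PBE0-D3(BJ)/def2-TZVP//B3LYP-D3(BJ)/def2-SVP in the gas phase, in electronic energy, between the separate, relaxed molecules of the two sides.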